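In `C[Se@:3]([C@@H:4](C#N)[CH3:2])=[O:6]>>N#C[CH:4]=[CH2:2].C[Se:3][OH:6]`, the bonds to be made and broken are these: H2-O6 forms, H2-C2 breaks and C4-Se3 breaks. The step drawn here, read from left to right, is a selenoxide syn elimination. The reactant `[CH3:2][C@H:4](C#N)[Se@@:3](C)=[O:6]` is one neutral molecule, with no formal charge drawn on any atom. Se3 carries three groups as drawn: a methyl group, the doubly bonded O6, and C4. C4 bears one hydrogen, a cyano group, Se3 and C2. C2 is a methyl carbon with three hydrogens, and H2 is one of these three. Se3 and C4 are both drawn with a defined configuration. C2 and Se3 are both bonded to C4, so H2 and O6 are linked through the chain H2, C2, C4, Se3, O6. The methyl group on Se3 and the cyano group on C4 stand outside the list of changing bonds, and each passes unchanged into a product. Two bonds change in order in the same step: C2-C4 rises to a double bond and Se3-O6 drops to a single bond. At the transition state the reacting atoms C2, C4, Se3, O6 and H2 form a ring of five atoms. One molecule gives two. In `[CH2:2]=[CH:4]C#N` the new feature is the double bond between C2 and C4, with C2 now a methylene end. In `C[Se:3][OH:6]` O6 now bears the former H2, and Se3 keeps its methyl group and its single bond to O6. Neither product is drawn with a stereocentre. Geometries from B3LYP-D3(BJ)/def2-SVP; on them electronic energies in the gas phase, barriers from the reactant at its lowest located minimum. This step's barrier reads 16.1 kcal/mol at B3LYP-D3(BJ)/def2-SVP and 19.4 kcal/mol at B3LYP-D3(BJ)/def2-TZVP, a move by +3.3 kcal/mol. The class's own record, 57 steps computed alike: a median move of +2.6 kcal/mol, eight of ten from +1.7 kcal/mol to +3.2 kcal/mol: this step lies over the upper end of that span. A next step of this class computed alike: its barrier at B3LYP-D3(BJ)/def2-SVP plus the class's median, give or take 0.9 kcal/mol, is what to expect at B3LYP-D3(BJ)/def2-TZVP: it held in eight of ten or more of these steps. For this step too the sum came within the allowance: 18.7 kcal/mol, 0.7 kcal/mol from its barrier at B3LYP-D3(BJ)/def2-TZVP; the allowance is the longer of the span's two sides, so a step beyond the span's nearer end can still lie within the allowance; without the median added the miss is 3.3 kcal/mol; this step is one of the 57 steps counted.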